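How high is the barrier of this step, when one saddle point can be quoted as several different numbers?

Good question, and we begin with the drawing: `[nH]1[c:2](c2c(C(=O)NCCCCC)cccc2n1)[O-:5].[CH3:3][Cl:6]>>C(NC(=O)c1cccc2n[nH][c:2](c12)[O:5][CH3:3])CCCC.[Cl-:6]`. On the left, O5 bears the negative charge and sits on C2. C2 is a ring carbon, bonded to the ring nitrogen that carries a hydrogen and to a fused ring carbon. That fused carbon is bonded in turn to the ring carbon that bears the amide group with its pentyl chain. C3 bears three hydrogens and Cl6. From left to right the O5-C3 bond forms and the C3-Cl6 bond breaks, and Cl6 appears as chloride. In kind, the step is a halide displacement at carbon by an aryloxide.

Two things are open. How high is the saddle point, and how does that height depend on the kind of energy and on the zero of the count?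

For the count we use the setting: gas-phase electronic energy, with barriers measured from the separate molecules, unless noted. A neural network potential named OrbMol v2 supplied energies and structures. On those terms this step has a barrier that comes to 13.3 kcal/mol above the separate molecules, in electronic energy. The path started from a single initial conformer.

What becomes of that figure when we leave the bare electronic energy? The next kind of energy here is free energy, with low modes treated after Grimme. That treatment places each vibration between an oscillator and a free rotor, and the softer the vibration, the closer to the rotor. With it, in free energy (298 K, 1 atm, low modes treated after Grimme), the barrier from the separated molecules stands 12.6 kcal/mol above its value in electronic energy. The step now has a barrier that comes to 25.9 kcal/mol above the separate molecules, in free energy.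

Then the zero. From where is the barrier counted: from the isolated molecules, or from the two partners lying together? Back in electronic energy, this step has a barrier that comes to 23.3 kcal/mol above the complex of the two partners, in electronic energy. From the two partners' complex the electronic barrier is 10.0 kcal/mol higher than from the separated molecules. In free energy, the same saddle point has a barrier that comes to 24.5 kcal/mol above the complex of the two partners, in free energy. The potential mimics ωB97M-V with def2-TZVPD.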